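Let us put on the board what the forecaster could see, and what not. It had the drawn structures, the list of bonds that change, the method and the question. It had no number of the calculation. The reactant is `CC(=O)[C@H](N)CO`, with labels `C[C:5](=O)[C@H:4](N)[CH2:7]O`. C5 is the ketone carbon, C4 carries the amino group, and C7 carries the hydroxyl group and H7. On the product side we have `N/[CH:4]=[CH:7]\O` and `C[CH:5]=O`. Reading the two sides against each other, C5-H7 forms, C7-H7 breaks and C4-C5 breaks. The reacting atoms H7, C7, C4 and C5 close a ring of four atoms at the transition state.

From that ring the forecaster reasoned that the hydrogen would have to bridge two carbons that are moving apart, with poor overlap at the bridge, so that the step should be costly. It expected some relief from the substituents. The forecaster pictured H7 leaving the hydroxyl-bearing carbon with hydride-like character, and it thought the carbonyl carbon would take such a hydrogen readily. The amino group, the forecaster argued, would feed the developing double bond of the enol fragment. The forecaster concluded that this push and pull should bring the barrier down but could not undo the cost of the four-membered arrangement. The forecaster thought both fragments would be stabilised only once the new bonds are developed, so it expected a transition state midway along the path, with a stretched carbon-carbon bond and H7 still some way from C5.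

Now we go through the computed saddle point, geometry before energy. For the new bond to hydrogen, the optimised structure has a C5-H7 distance of 1.26 Å at the transition state, against a C5-H7 distance of 1.12 Å at the product end of the path. The blind forecast of 1.40 Å for C5-H7 at the transition state came out 0.14 Å too long, which counts as a hit. For the carbon-carbon bond we start with a C4-C5 distance of 1.54 Å at the reactant end of the path and find a C4-C5 distance of 1.72 Å at the transition state. On this distance, the forecast of 2.05 Å for C4-C5 came out 0.33 Å too long.

Next we ask how far each bond has come, and we need a convention: bond orders are Wiberg bond orders in the IAO basis and charges are IAO charges, at B3LYP-D3(BJ)/def2-SVP. Then C7-H7 stands at 75% of its change in bond order at the transition state, and C5-H7 stands at 67% of its change in bond order. By the same measure, C4-C5 stands at 28% of its change in bond order. On average the three forming and breaking bonds stand at 57% of their change in bond order. As to where the saddle point lies on the path, the blind forecast that the transition state would be central holds: this is a central transition state.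

That leaves the height. One line on bookkeeping: barriers are counted from the minimum at the reactant end of the path; unless something else is named they are given in electronic energy, in the gas phase, at M06-2X/def2-TZVP//B3LYP-D3(BJ)/def2-SVP. The climb to the four-membered saddle point comes out as a 72.1 kcal/mol barrier in electronic energy above the minimum at the reactant end of the path at M06-2X/def2-TZVP//B3LYP-D3(BJ)/def2-SVP in the gas phase. The blind forecast of 62.0 kcal/mol for the barrier in electronic energy above the minimum at the reactant end of the path at M06-2X/def2-TZVP//B3LYP-D3(BJ)/def2-SVP in the gas phase came out 10.1 kcal/mol too low.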